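`[CH:2]#[N+:7][S-:8].CO[C:3]1=[CH:4]CCC1=O`

The question is how high the barrier stands in each of four versions of one ring-forming reaction, and which other computed quantity goes along with it. On the ring alkene `CO[C:3]1=[CH:4]CCC1=O`, C3 bears the methoxy group and stands next to the ketone carbonyl, while C4 bears one hydrogen and stands next to a methylene. The other partner is a chain of C2, N7 and S8, drawn with a formal positive charge on N7 and a formal negative charge on S8, and C2 bears the group that varies. That partner is `C#[N+][S-]` in the hydrogen member, `N#CCC#[N+][S-]` in the cyanomethyl member, `CC#[N+][S-]` in the methyl member and `FC(F)C#[N+][S-]` in the difluoromethyl member.

The hydrogen member is drawn as `[CH:2]#[N+:7][S-:8].CO[C:3]1=[CH:4]CCC1=O>>CO[C@:3]12C(=O)CC[C@H:4]1[S:8][N:7]=[CH:2]2`. In every member C2-C3 and S8-C4 form, C2-N7 drops from a triple to a double bond, and C3-C4 drops to a single bond. The product carries a new five-membered ring of three carbons, a nitrogen and a sulfur, and this ring shares one carbon-carbon bond with the five-membered ketone ring.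

The group that varies sits directly on C2, the atom that meets the methoxy-bearing C3. The hydrogen member stands alone as drawn, with a bare hydrogen on C2. The other three place a carbon there. In the methyl member this carbon carries three hydrogens, in the cyanomethyl member two hydrogens and a cyano group, and in the difluoromethyl member one hydrogen and two fluorines. The two fluorines and the cyano carbon each stand two bonds from C2.

The forecaster expected that two effects would set the order. It reasoned that C2 has to bend to reach C3, and that hydrogen would leave the chain the easiest to bend. The forecaster argued that groups draining electron density from C2 would raise the barrier. Hydrogen should therefore give the lowest barrier, with methyl just above it. The cyanomethyl group should cost a little more than methyl, because its pull would reach C2 through a methylene. The difluoromethyl group was expected to give the highest barrier of the four, because its two fluorines would pull hardest.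

The setting, unless another is named: electronic energy, ωB97M-V/def2-TZVP//B3LYP-D3(BJ)/def2-SVP, the gas phase, with a barrier measured from the separated molecules. The blind forecast that the barriers would rise in the order the hydrogen member, the methyl member, the cyanomethyl member and the difluoromethyl member does not hold: in rising order of the barrier in electronic energy above the separated molecules at ωB97M-V/def2-TZVP//B3LYP-D3(BJ)/def2-SVP in the gas phase: the cyanomethyl member, 4.1 kcal/mol; the difluoromethyl member, 8.1 kcal/mol, and the methyl member, 8.5 kcal/mol, about the same; the hydrogen member, 11.8 kcal/mol. The four members span a range of 7.7 kcal/mol between the lowest and the highest value of the barrier in electronic energy above the separated molecules at ωB97M-V/def2-TZVP//B3LYP-D3(BJ)/def2-SVP in the gas phase in the series.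

One candidate is the overall energy change of the step: in rising order of the reaction energy in electronic energy between the separate, relaxed molecules of the two sides at ωB97M-V/def2-TZVP//B3LYP-D3(BJ)/def2-SVP in the gas phase: the cyanomethyl member, -50.2 kcal/mol; the difluoromethyl member, -48.9 kcal/mol; the hydrogen member, -43.7 kcal/mol; the methyl member, -42.2 kcal/mol. Does the reaction energy go along with the barrier here? Among the four members, in four of the five pairs that differ in both, the lower barrier in electronic energy above the separated molecules at ωB97M-V/def2-TZVP//B3LYP-D3(BJ)/def2-SVP in the gas phase goes with the lower reaction energy between the separate, relaxed molecules of the two sides, in the other one with the higher.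

Now the transition state itself. By bond order is meant the Wiberg bond order in the IAO basis, by charge the IAO charge, at B3LYP-D3(BJ)/def2-SVP. The transition state is early in all four members. Member by member, C2-C3 stands at 27% of its change in bond order at the transition state of the hydrogen member, and S8-C4 stands at 35% of its change in bond order. Next, C2-C3 stands at 30% of its change in bond order at the transition state of the cyanomethyl member, and S8-C4 stands at 37% of its change in bond order. Then C2-C3 stands at 31% of its change in bond order at the transition state of the methyl member, and S8-C4 stands at 40% of its change in bond order. Finally, C2-C3 stands at 26% of its change in bond order at the transition state of the difluoromethyl member, and S8-C4 stands at 38% of its change in bond order.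

The geometry of the forming bond comes next. In rising order of the length of C2-C3 at the transition state: the cyanomethyl member, 2.19 Å, and the methyl member, 2.19 Å, about the same; the hydrogen member, 2.28 Å; the difluoromethyl member, 2.33 Å. Does the C2-C3 distance at the transition state go along with the barrier? Among the four members, in three of the four pairs that differ in both, the lower barrier in electronic energy above the separated molecules at ωB97M-V/def2-TZVP//B3LYP-D3(BJ)/def2-SVP in the gas phase goes with the shorter C2-C3 distance at the transition state, in the other one with the longer; in one further pair the barrier differs though that distance does not.

The charges remain. In rising order of the charge on C2 at the transition state: the hydrogen member, -0.07 e; the difluoromethyl member, 0.03 e; the cyanomethyl member, 0.12 e, and the methyl member, 0.14 e, about the same. Does the charge on C2 at the transition state go along with the barrier? Among the four members, in every pair that differs in both, the lower barrier in electronic energy above the separated molecules at ωB97M-V/def2-TZVP//B3LYP-D3(BJ)/def2-SVP in the gas phase goes with the more positive charge on C2 at the transition state; in one further pair the barrier differs though that charge does not.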